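`C/N=C1\OC[O:4][CH2:5]1`

Three atoms make up the ring in which the bonds change at the saddle point: C5, H5a and H5b. What has to be known before any energy is asked for? The structures come ahead of everything else. The reactant is `C/N=C1\OC[O:4][CH2:5]1`, a five-membered ring in which C5 carries two hydrogen atoms, H5a and H5b, and is bonded to the ring oxygen O4. The products are `C/N=C1\OC[O+:4]=[C-:5]1` and `[H][H]`.

Reading one side against the other, C5-H5a breaks and C5-H5b breaks, and H5a-H5b forms, so both hydrogen atoms leave the same carbon as one molecule of hydrogen. In the product C5 is drawn with a negative formal charge and O4 with a positive one, and C5-O4 rises to a double bond. C5 keeps two neighbours in the ring and holds no hydrogen.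

How high is the climb to a saddle point of this kind, and from where is it counted? A convention has to be fixed for that: energies are given in electronic energy at B3LYP-D3(BJ)/def2-SVP in the gas phase, unless something else is named, and a barrier is counted from the minimum at the reactant end of the path.

With the convention fixed, the calculation gives a barrier of 86.7 kcal/mol in electronic energy above the minimum at the reactant end of the path at B3LYP-D3(BJ)/def2-SVP in the gas phase. Where does the path end? The calculation gives a reaction energy of 76.2 kcal/mol in electronic energy between the minima at the two ends of the path at B3LYP-D3(BJ)/def2-SVP in the gas phase.

A sceptic asks next how firmly these two numbers are tied to the method that found the geometries. What does the same functional give once its dispersion term is taken away? The calculation then gives a barrier of 87.4 kcal/mol in electronic energy above the minimum at the reactant end of the path at B3LYP/def2-SVP//B3LYP-D3(BJ)/def2-SVP in the gas phase. On the size of that change, at B3LYP-D3(BJ)/def2-SVP, in electronic energy, the D3(BJ) dispersion term moves the barrier, counted from the minimum at the reactant end of the path, by 0.7 kcal/mol, which counts as about the same. For the end of the path the calculation gives a reaction energy of 75.7 kcal/mol in electronic energy between the minima at the two ends of the path at B3LYP/def2-SVP//B3LYP-D3(BJ)/def2-SVP in the gas phase.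

What happens when both the functional and the basis set are exchanged? For the climb the calculation gives a barrier of 93.9 kcal/mol in electronic energy above the minimum at the reactant end of the path at M06-2X/def2-TZVP//B3LYP-D3(BJ)/def2-SVP in the gas phase. For the end of the path it gives a reaction energy of 77.2 kcal/mol in electronic energy between the minima at the two ends of the path at M06-2X/def2-TZVP//B3LYP-D3(BJ)/def2-SVP in the gas phase. How does this barrier stand against the one obtained with the geometry's own method? According to the calculation, going from B3LYP-D3(BJ)/def2-SVP to M06-2X/def2-TZVP//B3LYP-D3(BJ)/def2-SVP, in electronic energy in the gas phase, raises the barrier, counted from the minimum at the reactant end of the path, by 7.1 kcal/mol.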